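The 2-thienyl member: `CC(C)[C:7]#[N+:9][O-:5].c1csc([C:8]#[CH:2])c1>>CC(C)[c:7]1[n:9][o:5][c:8](-c2cccs2)[cH:2]1`

The methoxy member: `CC(C)[C:7]#[N+:9][O-:5].CO[C:8]#[CH:2]>>CO[c:8]1[o:5][n:9][c:7](C(C)C)[cH:2]1`

Each of the two reactions drawn here, read from left to right, is a 1,3-dipolar cycloaddition of a nitrile oxide to an alkyne.

What stays the same in both reactions is the nitrile oxide and the reacting core of the alkyne. The nitrile oxide carries an isopropyl group on C7. C7 is triple-bonded to N9, which bears a positive charge, and N9 is joined to O5, which bears a negative charge. In the alkyne, C2 carries a hydrogen and is triple-bonded to C8.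

In both members, two new bonds form: C7-C2 and O5-C8. As drawn, no bond breaks outright. C7-N9 and C2-C8, triple in the starting materials, end up as bonds of the new ring.

The one group that changes sits on C8, directly on an atom that takes up a new bond. In the 2-thienyl member, C8 is attached to a ring carbon of a thiophene, next to its sulfur. In the methoxy member, C8 is attached to an oxygen that carries a methyl group.

Each product is an isoxazole, a ring of five atoms running C7, N9, O5, C8, C2. The isopropyl group stays on C7, C2 keeps its hydrogen, and the 2-thienyl or methoxy group stays on C8.

One set of geometries, from B3LYP-D3(BJ)/def2-SVP, serves both levels; both members' barriers are counted from the separated molecules; at 1.0 kcal/mol or less a gap counts as too close to call; every barrier below is an electronic energy in the gas phase.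

The 2-thienyl member's barrier stands at 15.6 kcal/mol and the methoxy member's at 13.2 kcal/mol at B3LYP/def2-SVP; the methoxy member's is the lower by 2.4 kcal/mol.

At B3LYP-D3(BJ)/def2-SVP the barrier is 9.6 kcal/mol for the 2-thienyl member and 7.8 kcal/mol for the methoxy member: the two lie 1.8 kcal/mol apart, and the methoxy member has the lower barrier.

With the change of level the 2-thienyl member's barrier moves by -6.0 kcal/mol and the methoxy member's by -5.4 kcal/mol; the gap between the two, counted as the methoxy member's barrier less the 2-thienyl member's, changes from -2.4 kcal/mol to -1.8 kcal/mol, by 0.6 kcal/mol.

For the 244 pairs counted in this class, which 171 reactions make up, barriers move by 6.4 kcal/mol in the median, gaps by 0.4 kcal/mol, each taken without its sign; in eight of ten pairs the gap moves by 1.0 kcal/mol at most; where the gap is called at B3LYP/def2-SVP, in 134 pairs, the order holds at B3LYP-D3(BJ)/def2-SVP in 115, turns in none and is too close to call in 19; the class's count takes in this pair too.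

As for a further pair of this class, the gap at B3LYP-D3(BJ)/def2-SVP is estimated as the gap at B3LYP/def2-SVP, plus or minus 1.0 kcal/mol in eight cases of ten; a single barrier is another matter: its median move, 6.4 kcal/mol, is at least twice the gap's, 0.4 kcal/mol; these numbers are on the change of level alone, not on how true either level is.

Worked on this pair: a move of 0.6 kcal/mol, within the allowance of 1.0 kcal/mol; the pair's order holds: the methoxy member has the lower barrier at B3LYP/def2-SVP and at B3LYP-D3(BJ)/def2-SVP.

How often such an estimate holds was counted on some computed cases of the class; for further cases it may hold less often.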